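Bond changes to track in `c1ccc([C:1]2=[N:5][C@H:4](c3cccnc3)[CH2:6]2)cc1>>c1ccc([C:1](/[N:5]=[CH:4]\c2cccnc2)=[CH2:6])cc1`: C6-C4, C6-C1, N5-C4 and C1-N5. The step drawn here, read from left to right, is a four-electron ring opening of a 1-azetine.

Start with the reactant. Its ring has four atoms, in the order C1, N5, C4, C6. C1-N5 is the one double bond of the ring, and the other three ring bonds are single. C1 carries a phenyl group and no hydrogen. N5 carries nothing beyond its two ring neighbours. C4 carries one hydrogen and a pyridine ring, joined at a position meta to the pyridine nitrogen. C4 is also the one stereocentre of the molecule, and the drawing fixes its configuration. C6 is a methylene group with two hydrogens. The molecule is neutral, and no atom carries a formal charge.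

Now the changes. Of the four bonds, one breaks, none forms and three change order. C6-C4 breaks. C6-C1 rises to a double bond. N5-C4 rises to a double bond. C1-N5 drops to a single bond. No hydrogen moves, and both sides hold the same atoms, so reactant and product are isomers.

The product is an open chain, C6, C1, N5, C4, with a new double bond at each end. C6 is now a terminal methylene, C1 keeps its phenyl group, and C4 bears its hydrogen and the pyridine ring, with the stereocentre gone. The drawing puts C1 and the pyridine ring on the same side of N5-C4.

Both barriers are electronic energies in the gas phase, counted from the reactant at its lowest located minimum, on geometries from B3LYP-D3(BJ)/def2-SVP. From B3LYP-D3(BJ)/def2-SVP to B3LYP-D3(BJ)/def2-TZVP this step's barrier goes from 35.1 kcal/mol to 33.9 kcal/mol: by -1.2 kcal/mol. Its class, 328 steps computed alike, has a median of -1.3 kcal/mol for that change, with eight of ten from -1.7 kcal/mol to -0.7 kcal/mol: this step lies inside that span. The barrier at B3LYP-D3(BJ)/def2-SVP with the class's median added came within 0.6 kcal/mol of the barrier at B3LYP-D3(BJ)/def2-TZVP in eight of ten or more of these steps: allow for as much on a next step of the class. For this step too the sum came within the allowance: 33.8 kcal/mol, 0.1 kcal/mol from its barrier at B3LYP-D3(BJ)/def2-TZVP.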